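In `O=C1CC[N+:6](=[CH2:2])[N-:4]1.Brc1ccc(C[C:9]#[CH:7])cc1>>O=C1CC[N:6]2[CH2:2][CH:7]=[C:9](Cc3ccc(Br)cc3)[N:4]12`, C2 is a methylene end with two hydrogens and no further group, joined by a double bond to N6, while N4, bonded to N6 in the ring, carries a carbonyl group on its remaining side. On the alkyne, C7 bears one hydrogen and C9 bears a benzyl group, whose phenyl ring has a bromine para to the methylene link. The step drawn here, read from left to right, is a 1,3-dipolar cycloaddition of an azomethine imine to an alkyne.

The molecule on the left is built on a five-membered ring of two nitrogens, two methylene carbons and one carbonyl carbon, and C2 stands outside that ring. Its formal charges are drawn apart, plus on N6 and minus on N4. The partner is a terminal alkyne with its triple bond between C7 and C9. On the right stands one neutral molecule, with no formal charges, made of two five-membered rings that share the nitrogen-nitrogen bond. Two bonds form: C2-C7 joins the methylene end to the terminal alkyne carbon, and N4-C9 joins the negatively charged nitrogen to the alkyne carbon that bears the benzyl group. No bond breaks as drawn. C2-N6 drops to a single bond, and C7-C9, triple on the left, is drawn double in the product. The new ring consists of N4, N6, C2, C7 and C9. In the product, N4 has three single bonds, to N6, C9 and the carbonyl carbon, and N6 has three, to N4, C2 and a ring methylene carbon.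

All energies are electronic energies in the gas phase; each reaction energy is taken between the separate, relaxed molecules of the two sides; one set of geometries, optimised at B3LYP-D3(BJ)/def2-SVP, serves both levels. The reaction energy of this step is -64.8 kcal/mol at B3LYP-D3(BJ)/def2-SVP, -54.7 kcal/mol at B3LYP-D3(BJ)/def2-TZVP: a shift of +10.1 kcal/mol. In this class, with 448 steps counted, shifts run from +8.2 kcal/mol to +10.2 kcal/mol in eight cases of ten, with a median of +9.2 kcal/mol; among those counted, this step lies inside that span. For a further step of this class, the reaction energy at B3LYP-D3(BJ)/def2-TZVP is estimated as the one at B3LYP-D3(BJ)/def2-SVP plus 9.2 kcal/mol, usually to within 1.0 kcal/mol, as far as that span reaches from the median; the margin tells how well the one level can stand in for the other in this class, not how accurate either is. Applied to this step, the rule turns -64.8 kcal/mol into -55.6 kcal/mol (plus 9.2 kcal/mol), against -54.7 kcal/mol at B3LYP-D3(BJ)/def2-TZVP, 0.9 kcal/mol away, inside the margin; without the median shift the two values lie 10.1 kcal/mol apart.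

How often such an estimate holds was counted on some computed cases of the class; for further cases it may hold less often.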